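Start with what sits on the reacting atoms. Here is the reaction as drawn: `Fc1ccc([C:5]([CH:1]=[CH2:7])=[CH2:9])cc1.C[C:6]#[C:4]C#N>>C[C:6]1=[C:4](C#N)[CH2:7][CH:1]=[C:5](c2ccc(F)cc2)[CH2:9]1`. What do you see? C5 carries a para-fluorophenyl group, and C7 and C9 are the methylene ends of the diene. On the alkyne, C4 bears the cyano group and C6 a methyl group. Which bonds must change? C7-C4 forms and C9-C6 forms, so a six-membered ring closes. C1-C5 rises to a double bond, while C7-C1 and C5-C9 drop to single bonds. C4-C6 goes from a triple to a double bond.

As drawn, from left to right, this step is a Diels-Alder reaction with an alkyne as the dienophile.

How high a barrier would you guess from this? The forecaster reasoned that the aryl group would raise the electron density of the diene. It reasoned, mistakenly, that the cyano group would make C4 the electron-poor end, when that end is in fact the far carbon, C6. The forecaster judged the pairing of C7 with C4 and C9 with C6 to be electronically matched. The methyl group on C6 should blunt the activation a little, and the diene would have to pay for its planar cisoid shape. The forecaster expected alkynes to be less reactive than comparable alkenes. For the reaction energy, the forecaster reasoned that turning a triple bond and two double bonds into a ring with two double bonds and two new single bonds should release energy. It thought that the cyano group and the aryl group would each stay conjugated with a ring alkene.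

Now the calculation. What follows is electronic energy at ωB97M-V/def2-TZVP on geometries from B3LYP-D3(BJ)/def2-SVP in the gas phase, with each barrier counted from the separated molecules, wherever nothing else is named. The step faces a 21.3 kcal/mol barrier above the separated molecules, in electronic energy at ωB97M-V/def2-TZVP//B3LYP-D3(BJ)/def2-SVP in the gas phase. The blind forecast of 24.0 kcal/mol for the barrier in electronic energy above the separated molecules at ωB97M-V/def2-TZVP//B3LYP-D3(BJ)/def2-SVP in the gas phase proved 2.7 kcal/mol too high.

Go now from one kind of energy to the next. Zero-point energy is the vibrational energy that a molecule keeps even in its lowest state. What does it change? Next comes a 22.6 kcal/mol barrier above the separated molecules, in electronic energy with zero-point energy at ωB97M-V/def2-TZVP//B3LYP-D3(BJ)/def2-SVP in the gas phase. And enthalpy? The step shows a 22.0 kcal/mol barrier above the separated molecules, in enthalpy at ωB97M-V/def2-TZVP//B3LYP-D3(BJ)/def2-SVP in the gas phase. Free energy is the next stop, with a 34.4 kcal/mol barrier above the separated molecules, in free energy (harmonic, 1 atm) at ωB97M-V/def2-TZVP//B3LYP-D3(BJ)/def2-SVP in the gas phase. Treat the low modes after Grimme, and you get a 35.3 kcal/mol barrier above the separated molecules, in free energy (low modes after Grimme, 1 atm) at ωB97M-V/def2-TZVP//B3LYP-D3(BJ)/def2-SVP in the gas phase. What of the standard state? The harmonic treatment becomes a 32.5 kcal/mol barrier above the separated molecules, in free energy (harmonic, 1 M) at ωB97M-V/def2-TZVP//B3LYP-D3(BJ)/def2-SVP in the gas phase. The Grimme treatment becomes a 33.5 kcal/mol barrier above the separated molecules, in free energy (low modes after Grimme, 1 M) at ωB97M-V/def2-TZVP//B3LYP-D3(BJ)/def2-SVP in the gas phase.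

From where do you count? You can start from the complex of the two partners, and there the step has a 26.0 kcal/mol barrier above the complex of the two partners, in electronic energy at ωB97M-V/def2-TZVP//B3LYP-D3(BJ)/def2-SVP in the gas phase. The same start carries a 25.4 kcal/mol barrier above the complex of the two partners, in enthalpy at ωB97M-V/def2-TZVP//B3LYP-D3(BJ)/def2-SVP in the gas phase. In harmonic free energy you find a 28.9 kcal/mol barrier above the complex of the two partners, in free energy (harmonic, 1 atm) at ωB97M-V/def2-TZVP//B3LYP-D3(BJ)/def2-SVP in the gas phase. With the Grimme treatment you find a 28.1 kcal/mol barrier above the complex of the two partners, in free energy (low modes after Grimme, 1 atm) at ωB97M-V/def2-TZVP//B3LYP-D3(BJ)/def2-SVP in the gas phase. How far apart do the two starting points lie? Counted from the complex of the two partners the barrier in electronic energy at B3LYP-D3(BJ)/def2-SVP in the gas phase is 5.6 kcal/mol higher than counted from the separated molecules. The depth of the complex is no sharp number here: in a double-zeta basis close partners borrow each other's basis functions, and that lowers both the complex and the transition state by a few kcal/mol against the separated molecules.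

Where does the step lead? The path shows a reaction energy of -59.6 kcal/mol between the minima at the two ends of the path, in electronic energy at B3LYP-D3(BJ)/def2-SVP in the gas phase. The step has a reaction energy of -60.8 kcal/mol between the minima at the two ends of the path, in electronic energy at ωB97M-V/def2-TZVP//B3LYP-D3(BJ)/def2-SVP in the gas phase. The molecules show a reaction energy of -65.4 kcal/mol between the separate, relaxed molecules of the two sides, in electronic energy at ωB97M-V/def2-TZVP//B3LYP-D3(BJ)/def2-SVP in the gas phase. The blind forecast of -46.0 kcal/mol for the reaction energy in electronic energy between the separate, relaxed molecules of the two sides at ωB97M-V/def2-TZVP//B3LYP-D3(BJ)/def2-SVP in the gas phase proved 19.4 kcal/mol too high.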